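In `Clc1ccc([N:8]=[N+:3]=[N-:7])cc1.Clc1cccc([C:6]#[N:9])c1>>Clc1ccc(-[n:8]2[n:3][n:7][n:9][c:6]2-c2cccc(Cl)c2)cc1`, each reacting group stands directly on a benzene ring that also carries a chlorine atom. As drawn, from left to right, this step is a 1,3-dipolar cycloaddition of an organic azide to a cyano group.

On the left stand two separate molecules. The azide `Clc1ccc([N:8]=[N+:3]=[N-:7])cc1` holds a chain of three nitrogen atoms, N8, N3 and N7, attached to its ring through N8, and its chlorine lies para to that point of attachment. As drawn, N3 bears a formal positive charge and the terminal N7 a formal negative charge. The cyano compound `Clc1cccc([C:6]#[N:9])c1` has C6 joined to its ring and to the terminal N9; C6-N9 is drawn as a triple bond, and the chlorine lies meta to the cyano group.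

On the right stands a single molecule, `Clc1ccc(-[n:8]2[n:3][n:7][n:9][c:6]2-c2cccc(Cl)c2)cc1`, built around a five-membered ring of four nitrogen atoms and one carbon atom, in the ring order N8, N3, N7, N9, C6. Two bonds form: N8-C6 and N7-N9. No connection between atoms is gone. C6-N9, N8-N3 and N3-N7, drawn triple, double and double on the left, are ring bonds on the right, and the formal charges on N3 and N7 are absent from the product. In the new ring, the two atoms that bear benzene rings, N8 and C6, are neighbours, while N3, N7 and N9 carry no substituent.

The energies are electronic, in the gas phase; one set of geometries, optimised at B3LYP-D3(BJ)/def2-SVP, serves both levels; a reaction energy is the difference between the separate, relaxed molecules of the two sides. From B3LYP/def2-SVP to B3LYP-D3(BJ)/def2-SVP this step's reaction energy goes from -20.1 kcal/mol to -28.4 kcal/mol; that is a shift of -8.3 kcal/mol. In this class, with 31 steps counted, shifts run from -8.5 kcal/mol to -5.7 kcal/mol in eight cases of ten, with a median of -6.8 kcal/mol; this step is among those counted and lies inside that span. As to a further step of the class, take 6.8 kcal/mol off the value at B3LYP/def2-SVP, and the result estimates that step's reaction energy at B3LYP-D3(BJ)/def2-SVP, with a margin of 1.7 kcal/mol (how far that span reaches from its median); the margin is on the shift between the two levels alone, not on how accurate either level is. This step by the rule: -20.1 kcal/mol less 6.8 kcal/mol comes to -26.9 kcal/mol, against -28.4 kcal/mol at B3LYP-D3(BJ)/def2-SVP; the difference, 1.5 kcal/mol, is inside the margin; taken over unchanged, the value at B3LYP/def2-SVP would lie 8.3 kcal/mol from the one at B3LYP-D3(BJ)/def2-SVP.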